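The bonds to look at in `CCO[C:6]([C:3](C)=[O:4])=[C:8](C)[CH3:9]>>CCO/[C:6](=[C:3](\C)[OH:4])[C:8](C)=[CH2:9]` are H9-O4, which has to be made, and H9-C9, which has to be broken. The step drawn here, read from left to right, is a [1,5] sigmatropic shift of hydrogen from a methyl group, cis to the carbonyl group, to the oxygen of an enone or enal, giving a dienol. The reactant `CCO[C:6]([C:3](C)=[O:4])=[C:8](C)[CH3:9]` is an open-chain ketone with a carbon-carbon double bond, between C6 and C8, joined to its carbonyl group. C3 is the carbonyl carbon: it holds O4 by a double bond and carries a methyl group and C6. C6 bears an ethoxy group, bonded through its oxygen. C8, at the other end of the double bond, bears two methyl groups, and one of them is C9, the carbon that holds H9. The reacting atoms run in an open chain from C9 through C8, C6 and C3 to O4. In the product `[CH2:9]=[C:8](C)/[C:6](OCC)=[C:3](/C)[OH:4]`, the former H9 is bonded to O4 as a hydroxyl group and C3-O4 drops to a single bond. C6-C3 rises to a double bond, C8-C6 drops to a single bond, and C9-C8 rises to a double bond, which makes C9 a methylene end. Gas phase, electronic energies, barriers from the reactant at its lowest located minimum; the geometries come from B3LYP-D3(BJ)/def2-SVP. 28.8 kcal/mol at B3LYP-D3(BJ)/def2-SVP, 32.1 kcal/mol at ωB97M-V/def2-TZVP: this step's barrier moves by +3.3 kcal/mol between the two. The moves of 225 steps computed alike in its class have the median +2.9 kcal/mol; the middle eight tenths reach from +2.1 kcal/mol to +3.7 kcal/mol: this step lies inside that span. What carries over to a next step computed alike is the barrier at B3LYP-D3(BJ)/def2-SVP plus the class's median, with an allowance of 0.8 kcal/mol, as an estimate of the barrier at ωB97M-V/def2-TZVP: of the steps counted, eight of ten or more bear that out. 3.3 kcal/mol is this step's miss with nothing added, 0.4 kcal/mol its miss with the median added (28.8 kcal/mol gives 31.7 kcal/mol, against 32.1 kcal/mol at ωB97M-V/def2-TZVP); the second is within the allowance. The 225 steps counted include this step.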